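`c1ccc([C:6]2=[C:3](C3CC3)[C:1](=[O:5])[C:8](=[O:2])[O:4]2)cc1`

Read this drawing with me and note the groups around the atoms that react: a phenyl ring on C6, a cyclopropyl ring on C3, a carbonyl oxygen O5 on C1 and a carbonyl oxygen O2 on C8: `c1ccc([C:6]2=[C:3](C3CC3)[C:1](=[O:5])[C:8](=[O:2])[O:4]2)cc1>>[O+:2]#[C-:8].c1ccc([C:6](=[O:4])[C:3](C2CC2)=[C:1]=[O:5])cc1`.

As drawn, from left to right, this step is a loss of carbon monoxide from a furan-2,3-dione to an alpha-oxoketene.

What is the molecule on the left? It has one five-membered ring, made of O4, C6, C3, C1 and C8. C6 and C3 share the double bond of that ring. C1 and C8 stand side by side, two carbonyl carbons in a row. C8 is also bonded to the ring oxygen O4, so C8, O2 and O4 form an ester group inside the ring, and C1 is a ketone carbon.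

Which bonds break? Two of them, O4-C8 and C8-C1, and both end at C8. The ring opens, and C8 comes away with O2 as its one partner. What does that pair become? C8-O2 rises to a triple bond, and this is carbon monoxide, with a formal negative charge on C8 and a formal positive charge on O2.

And the other product? It is an open chain with no ring of the reacting atoms left. O4-C6 rises to a double bond, and C6 is now a ketone carbon. C3-C6 drops to a single bond. C1-C3 rises to a double bond, and C1 is now the ketene carbon, bonded to C3 and O5 alone.

Measured from the reactant at its lowest located minimum, the two barriers share one level, B3LYP-D3(BJ)/def2-SVP, which also gave geometries and harmonic frequencies; the gas counts as ideal, 1 atm, 298.15 K; in this class one molecule passes through the saddle point. To the electronic barrier are added the changes in zero-point energy and thermal enthalpy and the entropy term, which is minus the temperature times the change in entropy. In electronic energy the barrier is 35.3 kcal/mol, in free energy 31.4 kcal/mol: this step's correction comes to -3.9 kcal/mol. A lone molecule gives up neither its translation nor much of its rotation on the way up, so the entropy term stays small: -1.6 kcal/mol. Among 337 steps of this class the correction runs from -4.5 kcal/mol to -3.2 kcal/mol in four cases of five, with -4.1 kcal/mol as its median; the step told here lies inside that range. On a further step of the class take 4.1 kcal/mol off the electronic barrier and keep a margin of 0.9 kcal/mol: that held in at least four of five counted steps. Tried on this step: 35.3 kcal/mol with 4.1 kcal/mol taken off comes to 31.2 kcal/mol; the calculation gives 31.4 kcal/mol: 0.2 kcal/mol off, inside the margin.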